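I start with the ring: at the saddle point the reacting atoms form a ring of five atoms, and I read them off the step as drawn, `COC(=O)[C:5](C#N)=[N+:1]=[N-:4].CC(=O)[C:8](C)=[CH2:2]>>COC(=O)[C@:5]1(C#N)[N:1]=[N:4][C@@:8](C)(C(C)=O)[CH2:2]1`. They are C5, N1, N4, C8 and C2.

As drawn, from left to right, this step is a 1,3-dipolar cycloaddition of a diazo compound to an alkene.

Now the atoms, one by one. C5 carries the ester group and the cyano group. N1 is bonded to C5 and bears a formal plus charge. N4 is the end atom and bears a formal minus charge. In the other molecule, C8 carries a methyl group and an acetyl group, and C2 is the methylene end. Two bonds form: C5-C2 and N4-C8. C5-N1 drops to a single bond. C2-C8 drops to a single bond. In the product as drawn, N1 and N4 are joined by a double bond and carry no formal charges. C5 and C8 each have four bonds to carbon or nitrogen there.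

I take the structures as they stand. The saddle point and the minima on both sides were optimised at B3LYP-D3(BJ)/def2-SVP. Every other level is a single point on those geometries. How high is the barrier at each level? How far apart do the values stand? Here the level is B3LYP-D3(BJ)/def2-SVP in the gas phase, energies are told in electronic energy and a barrier is measured from the separated molecules, save where something else is named.

For the saddle point, the optimisation's own level yields a barrier that comes to 13.6 kcal/mol above the separated molecules, in electronic energy at B3LYP-D3(BJ)/def2-SVP in the gas phase. I change the basis set next, on those geometries, and I get a barrier that comes to 12.3 kcal/mol above the separated molecules, in electronic energy at B3LYP-D3(BJ)/6-31G(d)//B3LYP-D3(BJ)/def2-SVP in the gas phase. Then I change the functional and keep the basis set of the optimisation, and I get a barrier that comes to 13.0 kcal/mol above the separated molecules, in electronic energy at PBE0-D3(BJ)/def2-SVP//B3LYP-D3(BJ)/def2-SVP in the gas phase.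

Now I turn to the product side. The step comes with a reaction energy of -22.8 kcal/mol between the separate, relaxed molecules of the two sides, in electronic energy at B3LYP-D3(BJ)/def2-SVP in the gas phase. With the other basis set, I find a reaction energy of -25.9 kcal/mol between the separate, relaxed molecules of the two sides, in electronic energy at B3LYP-D3(BJ)/6-31G(d)//B3LYP-D3(BJ)/def2-SVP in the gas phase. With the other functional, I find a reaction energy of -30.6 kcal/mol between the separate, relaxed molecules of the two sides, in electronic energy at PBE0-D3(BJ)/def2-SVP//B3LYP-D3(BJ)/def2-SVP in the gas phase.

Back to the barrier, and to the gaps, in the same order. What does the change of basis set amount to? With B3LYP-D3(BJ)/def2-SVP as the reference, B3LYP-D3(BJ)/6-31G(d)//B3LYP-D3(BJ)/def2-SVP gives a barrier, counted from the separated molecules, that is 1.3 kcal/mol lower, in electronic energy in the gas phase. And what does the change of functional amount to? With B3LYP-D3(BJ)/def2-SVP as the reference, PBE0-D3(BJ)/def2-SVP//B3LYP-D3(BJ)/def2-SVP moves the barrier, counted from the separated molecules, by no more than 0.6 kcal/mol, in electronic energy in the gas phase: the two values count as about the same.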